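`C/[N+:3]([CH2-:4])=[CH:2]/C.C[C:7]#[C:8]C(F)(F)F>>C[N:3]1[CH2:4][C:8](C(F)(F)F)=[C:7](C)[C@@H:2]1C`

`C/[N+:3]([CH2-:4])=[CH:2]/C.C[C:7]#[C:8]CO>>C[N:3]1[CH2:4][C:8](CO)=[C:7](C)[C@H:2]1C`

Taken from left to right as drawn, the one reaction is a 1,3-dipolar cycloaddition of an azomethine ylide to an alkyne and so is the other.

The trifluoromethyl member and the hydroxymethyl member start from the same azomethine ylide: N3 bears a methyl group and a positive formal charge, C2 bears a methyl group and is double-bonded to N3, and C4 is a methylene end with a negative formal charge. The alkyne of each member holds the triple bond C7-C8, with a methyl group on C7. The left-hand side of each member is these two separate molecules. The right-hand side is one neutral molecule with a five-membered ring of N3, C4, C8, C7 and C2. Two bonds form in each member: C2-C7 and C4-C8. C2-N3 drops to a single bond, C7-C8 drops to a double bond, and the formal charges on N3 and C4 are gone. No bond breaks in either member. The one changed group stands on C8: a trifluoromethyl group in the trifluoromethyl member, a hydroxymethyl group in the hydroxymethyl member. On the left-hand side it is attached directly to the alkyne carbon C8. On the right-hand side it is attached to that same atom, which is now a ring carbon bonded to C4 and double-bonded to C7.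

Reaction energies are ranked with their signs, the more negative being the lower, and not ranked at 1.0 kcal/mol or less apart; both reaction energies are defined alike: the difference between the separate, relaxed molecules of the two sides, with the left-hand side subtracted; what is compared throughout is the electronic reaction energy at B3LYP-D3(BJ)/def2-SVP; structures are not part of the comparison: reactants and products are the gas-phase ones in both media. The trifluoromethyl member's reaction energy in the gas phase amounts to -87.6 kcal/mol, the hydroxymethyl member's to -83.2 kcal/mol; the two differ by 4.4 kcal/mol, with the trifluoromethyl member the lower. In a conductor-like polarizable continuum model of toluene the trifluoromethyl member shows a reaction energy of -86.0 kcal/mol, the hydroxymethyl member one of -81.5 kcal/mol: the trifluoromethyl member is lower in reaction energy by 4.5 kcal/mol. The difference, the hydroxymethyl member's reaction energy less the trifluoromethyl member's, is what a formal exchange would cost or give: the hydroxymethyl member's reaction forwards together with the trifluoromethyl member's backwards. From the gas phase to the conductor-like model of toluene, +1.6 kcal/mol is the shift of the trifluoromethyl member's reaction energy and +1.7 kcal/mol that of the hydroxymethyl member's; the difference between the two changes by 0.1 kcal/mol, from +4.4 kcal/mol to +4.5 kcal/mol. From 374 reactions of this class 545 pairs were formed and counted: a reaction energy shifts by 2.3 kcal/mol in the median, a difference by 0.4 kcal/mol (sizes only); eight in ten differences change by 0.8 kcal/mol at most; ranking is possible in the gas phase for 468 pairs: in the conductor-like model of toluene the ranking comes out the same in 462, opposite in none, too close to call in 6; that count includes this pair. Looking ahead to the next pair of this class, the difference in the gas phase is kept as the estimate in the conductor-like model of toluene, with 0.8 kcal/mol either way covering eight cases out of ten; the lower member stays the lower in 462 of 468 pairs that can be ranked; single reaction energies are shifted at least twice as much, 2.3 kcal/mol against 0.4 kcal/mol in the median; the accuracy of the continuum model is not what these counts test. In this pair the difference changes by 0.1 kcal/mol, within the rule's 0.8 kcal/mol; and the trifluoromethyl member keeps the lower reaction energy from the gas phase to the conductor-like model of toluene.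

How often such an estimate holds was counted on some computed cases of the class; for further cases it may hold less often.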